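In `c1ccc(C[C@@H:6]([CH:2]=[CH2:7])[O:9][C:4]#[N:1])cc1>>c1ccc(C/[CH:6]=[CH:2]/[CH2:7][N:1]=[C:4]=[O:9])cc1`, the bond N1-C7 has to be made and the bond O9-C6 has to be broken. Those two are the only bonds that appear or vanish outright; the other four changes are changes of order between atoms that stay joined. The reactant `[CH2:7]=[CH:2][C@H:6](Cc1ccccc1)[O:9][C:4]#[N:1]` carries three groups on its stereogenic carbon C6: a benzyl group, a vinyl group made up of C2 and C7, and the cyanate oxygen O9, with a hydrogen as the fourth substituent. O9 is in turn bound to C4, and C4 is tied to N1 by a triple bond. Read along the chain, N1, C4, O9, C6, C2 and C7 make an open string of six atoms, with a nitrogen at one end and a terminal methylene carbon, C7, at the other. N1-C7 forms between those two ends. On the carbon side, C6-C2 rises to a double bond and C2-C7 drops to a single bond, which moves the alkene from the end of the chain to its interior, drawn trans in the product. C6 keeps the benzyl group and its hydrogen, and the stereocentre of the reactant is gone. On the other side, C4-O9 rises to a double bond and N1-C4 goes from a triple to a double bond, and the product `[O:9]=[C:4]=[N:1][CH2:7]/[CH:2]=[CH:6]/Cc1ccccc1` is an isocyanate in which C4 has a double bond to each of its two neighbours. At the saddle point the reacting atoms form a ring of six atoms, N1, C4, O9, C6, C2 and C7 in that order, and all six bond changes belong to this one step. How high is the pass?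

No structure was relaxed in a solvent: each number there rests on single points at the gas-phase geometries and is set against the gas phase; energies are electronic, at B3LYP-D3(BJ)/def2-SVP, the barrier counted from the minimum at the reactant end of the path; 0.5 kcal/mol or less counts as about the same. The passage from cyanate to isocyanate meets a barrier of 13.3 kcal/mol in the gas phase in the calculation. In acetonitrile the conductor-like model lowers the barrier by 1.5 kcal/mol and SMD lowers it by 2.3 kcal/mol. The phenyl ring stands outside the labelled atoms, attached to C6 through a methylene group in reactant and product alike. In toluene the conductor-like model lowers the barrier by 0.8 kcal/mol and SMD lowers it by 1.6 kcal/mol. O9 and N1 are the two ends of the cyanate unit, and C4 stands between them in reactant and product alike. Acetonitrile leaves the barrier 0.7 kcal/mol below where toluene leaves it, both in the conductor-like model. By charge is meant the IAO charge. The labelled atoms are the nitrogen N1, the cyano carbon C4, the oxygen O9, the oxygen-bearing carbon C6 and the vinyl carbons C2 and C7; at them N1-C7 forms, O9-C6 breaks, C4-O9 and C6-C2 rise to double bonds, N1-C4 goes from a triple to a double bond and C2-C7 drops to a single bond. At the transition state the labelled atoms bear about as much charge, signs aside, as at the reactant end of the path. In every 100 steps computed alike whose labelled atoms bear about as much charge, signs aside, at the transition state, acetonitrile in the conductor-like model lowers the barrier in 51, raises it in 16 and leaves it about the same in 33: this step belongs to the 51 with the lower barrier; in SMD acetonitrile lowers this step's barrier.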